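Before trusting any energy, look at the drawing: `COC/[CH:8]=[CH:6]/[CH:3]=[CH2:7].C[C:4]([N+](=O)[O-])=[CH2:9]>>COC[C@@H:8]1[CH:6]=[CH:3][CH2:7][CH2:9][C@@:4]1(C)[N+](=O)[O-]`. C8 carries the methoxymethyl group, C4 carries a methyl group and the nitro group, and C7 and C9 are both bare methylene ends. As drawn, from left to right, this step is a Diels-Alder reaction. Two bonds form, C7-C9 and C8-C4, and the product ring has six atoms. C3-C6 rises to a double bond, while C7-C3, C6-C8 and C9-C4 each drop to a single bond. The transition state examined here is the exo one, with the nitro group as reference group, and its reacting atoms form a ring of six.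

A sceptic has to ask what is still open. How high is the barrier of this saddle point? And which quantity does that word name, when the same saddle point can be quoted in several kinds of energy and at several levels? An answer needs a convention first: unless something else is named, an energy here is an electronic energy at ωB97M-V/def2-TZVP on geometries from B3LYP-D3(BJ)/def2-SVP in the gas phase and a barrier is counted from the separated molecules. Here the calculation finds a barrier of 14.0 kcal/mol in electronic energy above the separated molecules at ωB97M-V/def2-TZVP//B3LYP-D3(BJ)/def2-SVP in the gas phase.

What happens once the vibrations are counted? Zero-point energy brings a barrier of 16.1 kcal/mol in electronic energy with zero-point energy above the separated molecules at ωB97M-V/def2-TZVP//B3LYP-D3(BJ)/def2-SVP in the gas phase. Enthalpy is next in line, with a barrier of 15.2 kcal/mol in enthalpy above the separated molecules at ωB97M-V/def2-TZVP//B3LYP-D3(BJ)/def2-SVP in the gas phase. For free energy the saddle point has a barrier of 30.2 kcal/mol in free energy (harmonic, 1 atm) above the separated molecules at ωB97M-V/def2-TZVP//B3LYP-D3(BJ)/def2-SVP in the gas phase. That figure still treats every vibration as harmonic, and the soft ones deserve a separate question. The treatment of low modes after Grimme places each vibration's entropy between that of a harmonic oscillator and that of a free rotor, the closer to the rotor the softer the vibration, while zero-point energy and enthalpy stay harmonic. This treatment arrives at a barrier of 30.4 kcal/mol in free energy (low modes after Grimme, 1 atm) above the separated molecules at ωB97M-V/def2-TZVP//B3LYP-D3(BJ)/def2-SVP in the gas phase. Does the standard state matter as well? The harmonic treatment then comes to a barrier of 28.3 kcal/mol in free energy (harmonic, 1 M) above the separated molecules at ωB97M-V/def2-TZVP//B3LYP-D3(BJ)/def2-SVP in the gas phase. The treatment of low modes comes to a barrier of 28.5 kcal/mol in free energy (low modes after Grimme, 1 M) above the separated molecules at ωB97M-V/def2-TZVP//B3LYP-D3(BJ)/def2-SVP in the gas phase.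

Does the level of theory move the figure too? Keeping the structures of the saddle point and of the minima on both sides as B3LYP-D3(BJ)/def2-SVP gave them, the barrier in electronic energy above the separated molecules in the gas phase is 4.9 kcal/mol at B3LYP-D3(BJ)/def2-SVP, 7.9 kcal/mol at M06-2X/6-31G(d), 12.6 kcal/mol at M06-2X/def2-TZVP, 14.3 kcal/mol at ωB97X-D/def2-TZVP and 14.0 kcal/mol at ωB97M-V/def2-TZVP. How far does each level stand from the one that supplied the geometries? From B3LYP-D3(BJ)/def2-SVP to M06-2X/6-31G(d)//B3LYP-D3(BJ)/def2-SVP the barrier, counted from the separated molecules, rises by 3.0 kcal/mol; both barriers are in electronic energy in the gas phase. Next, from B3LYP-D3(BJ)/def2-SVP to M06-2X/def2-TZVP//B3LYP-D3(BJ)/def2-SVP the barrier, counted from the separated molecules, rises by 7.7 kcal/mol; both barriers are in electronic energy in the gas phase. Then, from B3LYP-D3(BJ)/def2-SVP to ωB97X-D/def2-TZVP//B3LYP-D3(BJ)/def2-SVP the barrier, counted from the separated molecules, rises by 9.4 kcal/mol; both barriers are in electronic energy in the gas phase.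

Where does the step lead? The step carries a -38.5 kcal/mol reaction energy in electronic energy between the minima at the two ends of the path at ωB97M-V/def2-TZVP//B3LYP-D3(BJ)/def2-SVP in the gas phase. It also has a -34.2 kcal/mol reaction energy in electronic energy between the minima at the two ends of the path at B3LYP-D3(BJ)/def2-SVP in the gas phase.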